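What sits at the reacting atoms can be read from the step as drawn: `CCOc1ccc(/[C:9]([N:3]=[N+:4]=[N-:5])=[N:8]\C)cc1>>CCOc1ccc(-[c:9]2[n:3][n:4][n:5][n:8]2C)cc1`. C9 is the carbon at the centre of the reactant. It carries three things: a benzene ring, the azide chain through N3, and a double bond to N8. The benzene ring bears an ethoxy group, para to the ring carbon that holds C9. N8 bears a methyl group. The azide chain runs from N3 through N4 to N5, and none of these three nitrogens bears a group. N4 is drawn with a formal positive charge and N5 with a formal negative charge.

What does the product look like? It is `CCOc1ccc(-[c:9]2[n:3][n:4][n:5][n:8]2C)cc1`, a five-membered ring made of C9, N3, N4, N5 and N8. The ring is a tetrazole, and all of its atoms come from the reactant. The step drawn here, read from left to right, is an azide-tetrazole ring closure.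

Which bond is new? In the reactant the atoms N8, C9, N3, N4 and N5 form an open chain, with N8 at one end and N5 at the other. N8-N5 forms, and this closes the ring. It is the one new bond of the step, and no bond between the labelled atoms breaks.

What happens to the bonds that were already there? Written with alternating single and double bonds, the ring of the product has its carbon-nitrogen double bond on the side of N3. C9-N3 rises to a double bond, and N8-C9 and N3-N4 each drop to a single bond. N4-N5 belongs to the azide chain in the reactant and to the ring in the product.

What happens to the drawn charges? The positive charge on N4 and the negative charge on N5 are both gone in the product, which is drawn with no formal charges.

And the groups? Each stays where it was. The methyl group remains on N8, which now has ring bonds to C9 and N5. The benzene ring remains on C9, with its ethoxy group unchanged, and N3, N4 and N5 still bear no group.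

Counted from the minimum at the reactant end of the path, the energies are electronic, at B3LYP-D3(BJ)/def2-SVP in the gas phase; how far a bond has come is measured by the share made of its change in Wiberg bond order from end to end of the path. 12.8 kcal/mol is the barrier, -18.3 kcal/mol the reaction energy. The saddle point in numbers: N8-N5 2.20 Å (bond order 0.31).

At the saddle point the forming bond has come 23% of its way; its class, 382 steps computed alike, has a median of 36%, with eight of ten from 23% to 39%: this step lies at the lower edge of that span, within a point of its end. Up to a reaction energy of +0.9 kcal/mol, their median, these steps make up the half with the lower reaction energies, with saddle points at a median of 25%; the other half at 38%: in this class the bonds have come less far at the saddle points of the steps with the lower reaction energies; this step is of the half with the lower reaction energies. Beside two other classes computed alike, from the most downhill on, each with its median reaction energy and the median of how far the bonds have come at its saddle points: a 1,3-dipolar cycloaddition of a nitrone to an alkyne, 223 steps: -43.3 kcal/mol, 31%; a 6 pi electrocyclic ring closure, 174 steps: -22.7 kcal/mol, 40%; this step's class, 382 steps: +0.9 kcal/mol, 36%. In this step's class the bonds have come within 13 points of the class's median in eight of ten or more of the steps: so much to allow for on a next step of the class; less far the lower that next step's reaction energy. At the more reliable ωB97M-V/def2-TZVP the median reaction energy for this step's class would be about -5 kcal/mol in place of +0.9 kcal/mol, so over half of the steps counted for it are downhill, not uphill.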